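`CCOC(=O)c1ccc(/[C:2]([N:3]=[N+:6]=[N-:9])=[N:1]\C)cc1`

N1-N9 is the one bond that has to be made, and none breaks as drawn: N1-C2 and N3-N6 drop to single bonds and C2-N3 rises to a double bond, in the same step that closes the ring. The reaction is `CCOC(=O)c1ccc(/[C:2]([N:3]=[N+:6]=[N-:9])=[N:1]\C)cc1>>CCOC(=O)c1ccc(-[c:2]2[n:3][n:6][n:9][n:1]2C)cc1`. The reactant, `CCOC(=O)c1ccc(/[C:2]([N:3]=[N+:6]=[N-:9])=[N:1]\C)cc1`, is an open chain built around C2. This carbon holds three neighbours: N1 through a double bond, N3 through a single bond, and a benzene ring through a single bond. N1 carries a methyl group and no other substituent. N3 is the inner end of an azide chain of three nitrogens, N3, N6 and N9, drawn with a formal positive charge on N6 and a formal negative charge on N9. N9 is the terminal atom of that chain, so the new bond joins the end of the azide to the methyl-bearing nitrogen. The benzene ring has a second substituent, an ethyl ester group, in the para position relative to C2. The product, `CCOC(=O)c1ccc(-[c:2]2[n:3][n:6][n:9][n:1]2C)cc1`, is a tetrazole. Its ring has five atoms, one carbon and four nitrogens, and the molecule carries no formal charges. The ring atoms run in the order C2, N3, N6, N9, N1 and back to C2. Each group stays on the atom that held it in the reactant: the methyl group remains on N1, now a ring nitrogen, and the benzene ring remains on C2, the sole ring carbon. These two substituents therefore stand on neighbouring ring atoms. N3, N6 and N9 carry no substituent in the product. The ester group stays in the para position of the benzene ring, unchanged. No atom is lost or gained, so reactant and product are isomers.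

32 reactions that we have computed ourselves make up a card of this reaction's class: each, as drawn, an azide-tetrazole ring closure, each with a path that joins its two ends; all of them start from an N-methylbenzimidoyl azide with a group in the para position. A barrier counts from the minimum at the reactant end of the path; all energies are electronic, at ωB97M-V/def2-TZVP//B3LYP-D3(BJ)/def2-SVP in the gas phase. The card's barriers have a median of 13.8 kcal/mol; eight of ten lie between 13.7 kcal/mol and 13.9 kcal/mol. As an estimate for a member left out, the median of the others has a mean absolute error of 0.1 kcal/mol; for 100% of the members it lies within two kcal/mol. Made without this reaction, the estimate is 13.8 kcal/mol. The calculation gives a barrier of 13.9 kcal/mol. Among the card's barriers this one lies at the upper edge of the span that holds eight of ten. The estimate came out 0.1 kcal/mol too low, a miss about as large as the card's mean error of 0.1 kcal/mol. At the saddle point, N1-N9: between 2.19 Å and 2.20 Å in eight of ten of the card's reactions, 2.20 Å by the card's estimate, 2.19 Å in the calculation. The saddle point is early, judged by how far the bond changes have come.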